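`F[C:1]F.C[Si](C)(C)[CH:4]=[C:5](C)C`

Which of C1-C5, C1-C4 and C5-C4 have to be made here, and which broken? You read that off the drawing: `F[C:1]F.C[Si](C)(C)[CH:4]=[C:5](C)C>>C[Si](C)(C)[C@@H:4]1[C:1](F)(F)[C:5]1(C)C`. As drawn, from left to right, this step is an addition of a singlet carbene to an alkene (cyclopropanation). Take the left side of the arrow. What is the small molecule? It is difluorocarbene: C1 carries two fluorine atoms and has bonds to nothing else. Its partner is an alkene with C5-C4 as its double bond. What sits on those two carbons? C4 bears a trimethylsilyl group and one hydrogen, and C5 bears two methyl groups. Now the right side, where you find one molecule, a cyclopropane. C1-C5 forms. C1-C4 forms. C5-C4 drops to a single bond. And what breaks? Nothing, as drawn. C1, C4 and C5 close a three-membered ring, and C1 now has four bonds. Look at C4: its four neighbours are all different, and the product is drawn as one stereoisomer at that centre. Both levels are run on one set of geometries, from B3LYP-D3(BJ)/def2-SVP; by reaction energy is meant the difference between the separate, relaxed molecules of the two sides; all energies are electronic energies in the gas phase. This step's reaction energy is -53.7 kcal/mol at B3LYP/def2-SVP and -58.0 kcal/mol at B3LYP-D3(BJ)/def2-SVP: a shift of -4.3 kcal/mol. For this class (153 counted steps), the shift has a median of -4.2 kcal/mol, eight of ten from -7.0 kcal/mol to -3.4 kcal/mol; this step, one of those counted, lies inside that span. On a further step of the class, the reaction energy at B3LYP-D3(BJ)/def2-SVP is estimated as the one at B3LYP/def2-SVP less 4.2 kcal/mol, with a margin of 2.8 kcal/mol (how far that span reaches from its median); the margin tells how well the one level can stand in for the other in this class, not how accurate either is; a margin of more than half the median (2.8 kcal/mol on 4.2 kcal/mol) leaves the sign of the shift settled in eight cases of ten and its size open between -7.0 kcal/mol and -3.4 kcal/mol: what carries over is which way, not how far. Applied to this step, the rule turns -53.7 kcal/mol into -57.9 kcal/mol (less 4.2 kcal/mol), where B3LYP-D3(BJ)/def2-SVP gives -58.0 kcal/mol, a gap of 0.1 kcal/mol, inside the margin; taken over unchanged, the value at B3LYP/def2-SVP would lie 4.3 kcal/mol from the one at B3LYP-D3(BJ)/def2-SVP.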